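At the reactant end of the path stand two intact molecules, and the reaction as drawn is `CO[c:4]1nc[cH:5][n:2][n:3]1.Fc1cccc(C[C:8]#[CH:7])c1>>CO[c:4]1nc[cH:5][c:8](Cc2cccc(F)c2)[cH:7]1.[N:2]#[N:3]`. The left partner, `CO[c:4]1nc[cH:5][n:2][n:3]1`, is a six-membered ring with three nitrogen atoms and three carbon atoms. In it C4 carries the methoxy group, N3 is bonded to C4 and to N2, and N2 is bonded to C5, which carries a hydrogen. The right partner, `[CH:7]#[C:8]Cc1cccc(F)c1`, is a terminal alkyne: C7 carries a hydrogen, C8 carries a methylene group, and that methylene group links to a benzene ring bearing one fluorine atom. C7 and C8 are joined by a triple bond.

Reading across the arrow, two bonds form, C4-C7 and C5-C8, and two break, C4-N3 and N2-C5. N3 and N2 remain bonded to each other and leave as `N#N`. The other product, `COc1cc(Cc2cccc(F)c2)ccn1`, is a six-membered ring with one nitrogen atom and five carbon atoms. As drawn, from left to right, this step is a Diels-Alder reaction of a triazine or pyridazine with an alkyne in which dinitrogen leaves in the same kinetic step. From the saddle point the path followed at this level leads down to the aromatic ring and dinitrogen and passes the bicyclic adduct's geometry without stopping at a minimum.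

A drawing names atoms; height and timing have to come from the calculation. Unless the sentence names something else, read every energy as electronic energy at B3LYP-D3(BJ)/def2-SVP in the gas phase and every barrier as measured from the complex of the two partners. For the bonds, by bond order is meant the Wiberg bond order in the IAO basis.

How far apart do C4 and C7 stand, and how far C5 and C8? 2% of the way along the stretch of the path in which the bonds change, the electronic energy at B3LYP-D3(BJ)/def2-SVP in the gas phase lies 24.0 kcal/mol above the complex of the two partners; C4-C7 measures 2.39 Å (bond order 0.10), C5-C8 measures 2.43 Å (0.10), C4-N3 measures 1.36 Å (1.29), N2-C5 measures 1.35 Å (1.39).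

Where does the transition state lie? 16% of the stretch of the path in which the bonds change lies before the transition state. How high is that saddle point? The calculation gives a barrier that comes to 32.8 kcal/mol in electronic energy above the complex of the two partners at B3LYP-D3(BJ)/def2-SVP in the gas phase. Beside it stands a barrier that comes to 33.1 kcal/mol in electronic energy above the complex of the two partners at ωB97M-V/def2-TZVP//B3LYP-D3(BJ)/def2-SVP in the gas phase. And how far have the four bonds come there? At the transition state the four forming and breaking bonds stand, on average, at 21% of their change in bond order; under 40% counts as early and over 60% as late, so it is early; the per cent of the stretch measures something else, the place on the way. Is either C4-C7 or C5-C8 ahead at that point, and either N2-C5 or C4-N3? At the transition state, C4-C7 and C5-C8 are about equally far along, and at the transition state, N2-C5 and C4-N3 are about equally far along.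

A sceptic asks the same of the whole path. Do the two new bonds change together, and the two old ones? Along the path C4-C7 and C5-C8 change together, and along the path N2-C5 and C4-N3 change together. At C4, which bond moves first, C4-C7 or C4-N3? Along the path C4-C7 changes before C4-N3. And at C5, is it C5-C8 or N2-C5? Along the path N2-C5 lags behind C5-C8. For C4-C7 and C4-N3, at what place on the way does each reach its midpoint? C4-C7 is half changed at 27% of the stretch of the path in which the bonds change, and C4-N3 is half changed at 71% of that stretch. The path runs in two stages through a single transition state, with no minimum between them.

What remains between C4 and N3, and between N2 and C5? 99% of the way along the stretch of the path in which the bonds change, the electronic energy at B3LYP-D3(BJ)/def2-SVP in the gas phase lies 46.1 kcal/mol below the complex of the two partners; C4-C7 measures 1.42 Å (bond order 1.26), C5-C8 measures 1.42 Å (1.30), C4-N3 measures 2.23 Å (0.11), N2-C5 measures 2.27 Å (0.11). The point at 99% of that stretch is not the path's end: its energy stands 43.9 kcal/mol above the minimum at the product end of the path. The calculation finds a -90.0 kcal/mol reaction energy in electronic energy between the minima at the two ends of the path at B3LYP-D3(BJ)/def2-SVP in the gas phase.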